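A: The forecaster saw the drawn reaction, the bonds that change, the level, the medium and the question. It saw no number of the calculation.

B: What is drawn?

A: The reaction is `COC(OC)[C:7](=[O:4])/[CH:1]=[CH:2]\[O:6][SiH3:8]>>COC(OC)/[C:7]([O:4][SiH3:8])=[CH:1]/[CH:2]=[O:6]`.

B: Read it for me.

A: On the left the silyl group sits on O6, which is bound to C2. On the right it sits on O4, which is bound to C7. C7 and C2 are joined through C1, and the dimethoxymethyl group stays on C7 on both sides. O4-Si8 forms and O6-Si8 breaks. C7-C1 rises to a double bond, and so does C2-O6. O4-C7 and C1-C2 each drop to a single bond.

A: The step drawn here, read from left to right, is a 1,5-shift of a silyl group between the two oxygens of a silyl enol ether of a 1,3-dicarbonyl compound.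

B: What did the forecaster make of silicon on its way across?

A: The forecaster pictured silicon passing through a five-coordinate arrangement with both oxygens in the apical positions (a mistaken placement, since the short chain between them can span only neighbouring positions on silicon). The forecaster judged this an easy situation for silicon. The forecaster reasoned that the cis arrangement would already place O6 and O4 on the same side, so no preliminary change of shape should be needed. The forecaster thought that a silyl group with hydrogens alone would meet nothing in its path.

B: And the balance between the two ends?

A: The forecaster reasoned that trading a ketone and a monosubstituted silyl enol ether for an aldehyde and a disubstituted one should be close to thermoneutral.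

B: What did that mean for the saddle point?

A: The forecaster expected a central transition state. Both silicon-oxygen distances should be stretched beyond a normal single bond, with O4-Si8 slightly longer than O6-Si8. The forecaster concluded that the shift should be facile, and it expected a definite figure for the barrier.

B: Now the calculation. Take the bond that breaks.

A: The optimised structures have an O6-Si8 distance of 1.72 Å at the reactant end of the path and an O6-Si8 distance of 1.91 Å at the transition state. The forecast of 1.92 Å for O6-Si8 came out 0.01 Å too long, which counts as a hit.

B: And the bond that forms?

A: Here the path offers an O4-Si8 distance of 1.71 Å at the product end of the path and an O4-Si8 distance of 1.90 Å at the transition state. The forecast of 1.98 Å for O4-Si8 came out 0.08 Å too long, which counts as a hit.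

B: What about the bonding at the saddle point?

A: By bond order is meant the Wiberg bond order in the IAO basis, by charge the IAO charge, at B3LYP-D3(BJ)/def2-SVP. The two silicon-oxygen bonds show an O4-Si8 bond order of 0.47 at the transition state and an O6-Si8 bond order of 0.47. Along the carbon chain stand a C7-C1 bond order of 1.36 and a C1-C2 bond order of 1.38. The carbon-oxygen bonds carry a C2-O6 bond order of 1.44 and an O4-C7 bond order of 1.40.

B: Charges?

A: The calculation places -0.52 e on O6 at the reactant end of the path and -0.45 e on O6 at the transition state. The other oxygen has -0.43 e on O4 at the reactant end of the path and -0.45 e on O4 at the transition state. Next come 0.87 e on Si8 at the reactant end of the path and 0.85 e on Si8 at the transition state.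

B: How far along is each silicon-oxygen bond at that point?

A: O4-Si8 has made 61% of its change in bond order, and O6-Si8 has made 39% of its change in bond order. On average the two forming and breaking bonds stand at 50% of their change in bond order. The path runs in one stage. The blind forecast that the transition state would be central holds: this is a central transition state.

B: That leaves the energies.

A: Unless something else is named, an energy here is a free energy (low modes after Grimme, 1 atm) at PBE0-D3(BJ)/def2-TZVP on geometries from B3LYP-D3(BJ)/def2-SVP in the gas phase, and a barrier is counted from the minimum at the reactant end of the path. The step comes with a -0.3 kcal/mol reaction energy in free energy (low modes after Grimme, 1 atm) between the minima at the two ends of the path at PBE0-D3(BJ)/def2-TZVP//B3LYP-D3(BJ)/def2-SVP in the gas phase.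

B: How high is the climb?

A: The calculation gives a barrier in free energy (low modes after Grimme, 1 atm) above the minimum at the reactant end of the path at PBE0-D3(BJ)/def2-TZVP//B3LYP-D3(BJ)/def2-SVP in the gas phase that comes to 5.1 kcal/mol. The blind forecast of 19.0 kcal/mol for the barrier in free energy (low modes after Grimme, 1 atm) above the minimum at the reactant end of the path at PBE0-D3(BJ)/def2-TZVP//B3LYP-D3(BJ)/def2-SVP in the gas phase came out 13.9 kcal/mol too high.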